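Let us put both molecules on the board and read them as drawn. The first is `CC(=O)O/[CH:1]=[CH:3]\[CH:2]=[CH2:6]`: a chain of four carbons, C1, C3, C2 and C6, with an acetoxy group bound through its oxygen to C1 and an unsubstituted methylene end at C6. The second is `O=C1OC[CH:8]=[CH:5]1`: a five-membered lactone ring in which C5 sits next to the carbonyl carbon and C8 sits next to the ring methylene that carries the ring oxygen. The product is `CC(=O)O[C@H:1]1[CH:3]=[CH:2][CH2:6][C@H:5]2C(=O)OC[C@@H:8]12`. Two bonds form: C6-C5 is a new bond, and C1-C8 is a new bond. C6-C2 drops to a single bond, C3-C1 drops to a single bond, C5-C8 drops to a single bond, and C2-C3 rises to a double bond. At the transition state the reacting atoms form a ring of six atoms, and the approach we follow is the exo one.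

How high is the barrier of this step? And what do we mean by that word, given one saddle point? We begin with a convention: energies are given in electronic energy at ωB97M-V/def2-TZVP//B3LYP-D3(BJ)/def2-SVP in the gas phase, unless something else is named, and a barrier is counted from the separated molecules.

With that fixed, the calculation gives a barrier in electronic energy above the separated molecules at ωB97M-V/def2-TZVP//B3LYP-D3(BJ)/def2-SVP in the gas phase that comes to 23.6 kcal/mol.

Now we walk through the kinds of energy. Zero-point energy is the vibrational energy that a molecule keeps even in its lowest vibrational state. With it included, we write down a barrier in electronic energy with zero-point energy above the separated molecules at ωB97M-V/def2-TZVP//B3LYP-D3(BJ)/def2-SVP in the gas phase that comes to 25.7 kcal/mol. Next on the board comes a barrier in enthalpy above the separated molecules at ωB97M-V/def2-TZVP//B3LYP-D3(BJ)/def2-SVP in the gas phase that comes to 24.7 kcal/mol. What does the free energy do to the number? On the geometry level itself, going from electronic energy to free energy (harmonic, 1 atm) at B3LYP-D3(BJ)/def2-SVP in the gas phase raises the barrier, counted from the separated molecules, by 16.7 kcal/mol. The corresponding entry for our saddle point is a barrier in free energy (harmonic, 1 atm) above the separated molecules at ωB97M-V/def2-TZVP//B3LYP-D3(BJ)/def2-SVP in the gas phase that comes to 40.3 kcal/mol. Changing the treatment of the low modes, we find a barrier in free energy (low modes after Grimme, 1 atm) above the separated molecules at ωB97M-V/def2-TZVP//B3LYP-D3(BJ)/def2-SVP in the gas phase that comes to 40.4 kcal/mol. Changing the standard state as well, we arrive at a barrier in free energy (low modes after Grimme, 1 M) above the separated molecules at ωB97M-V/def2-TZVP//B3LYP-D3(BJ)/def2-SVP in the gas phase that comes to 38.5 kcal/mol.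

The remaining question is where the count starts. From which other starting point can we count? For the same saddle point we obtain a barrier in electronic energy above the complex of the two partners at ωB97M-V/def2-TZVP//B3LYP-D3(BJ)/def2-SVP in the gas phase that comes to 30.6 kcal/mol. In the last kind of energy we visited, the optimised structures yield a barrier in free energy (low modes after Grimme, 1 M) above the complex of the two partners at ωB97M-V/def2-TZVP//B3LYP-D3(BJ)/def2-SVP in the gas phase that comes to 33.3 kcal/mol. As for the distance between the two zeros, counted from the complex of the two partners the barrier in electronic energy at B3LYP-D3(BJ)/def2-SVP in the gas phase is 10.2 kcal/mol higher than counted from the separated molecules. Keep basis-set superposition in mind: with a double-zeta basis, partners that sit close use each other's basis functions, so the complex and the saddle point both come out a few kcal/mol too low relative to the separated molecules.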